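Here is the problem as it is set. Take the reaction `C[C:1](=[O:4])[C:7](C)(C)[CH2:9][CH3:3]>>[CH2:3]=[CH2:9].C[C:1]([OH:4])=[C:7](C)C`, in which the ketone `[CH3:3][CH2:9][C:7](C)(C)[C:1](C)=[O:4]` gives `[CH2:3]=[CH2:9]` and the enol `C[C:7](C)=[C:1](C)[OH:4]`. How high is the barrier above the reactant, and what are the O4-H3, H3-C3 and C7-C9 distances at the transition state? The RGD1 data set gives the saddle point and the energies: electronic energies at B3LYP-D3/TZVP in the gas phase, each side as the set optimised it, each molecule on its own. Ours, on the set's geometries, are the bond orders (Wiberg, IAO basis) and the IAO charges, at B3LYP-D3(BJ)/def2-SVP. The set assigned the saddle point to this reaction with a trained classifier, and it reports no path followed from it at a DFT level.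

Now the solution, and you begin with the drawn structures. Which bonds change? O4-H3 forms, H3-C3 breaks and C7-C9 breaks. C9-C3 rises to a double bond, C1-C7 rises to a double bond, and C1-O4 drops to a single bond. What kind of transition state is this? Count the reacting atoms, O4, H3, C3, C9, C7 and C1: they form a ring of six.

What would you expect with nothing but the structures to hand? The forecaster reasoned that a carbon-carbon single bond is traded for a pi bond and that the product is an enol, so the barrier should stand above a costly reaction energy. It argued that a hydrogen on a plain primary carbon, a ketone oxygen as its taker and a bare ethylene should all keep the barrier up. The forecaster thought that the two methyl groups on C7 would weaken the breaking bond and steady the growing enol double bond. It also expected a late saddle point, with the breaking carbon-carbon bond stretched and with H3 closer to O4 than to C3.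

How high, then? The climb comes out as a barrier above the reactant that comes to 55.1 kcal/mol. On that height, the blind forecast of 62.0 kcal/mol for the barrier was 6.9 kcal/mol too high. The two sides differ by a reaction energy that comes to 36.2 kcal/mol. For the way back the data set has a reverse barrier of 18.9 kcal/mol above the separate products.

And the geometry? The optimised saddle point shows 1.20 Å for O4-H3 and 1.41 Å for H3-C3 and 2.26 Å for C7-C9 at the transition state. For the new bond to oxygen, the forecast of 1.22 Å for O4-H3 was 0.02 Å too long, which counts as a hit. The forecast of 2.15 Å for C7-C9 was 0.11 Å too short, which counts as a hit. How far has each bond come? On average the three forming and breaking bonds stand at 58% of their change in bond order, and the saddle point is central.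

The answer: a barrier of 55.1 kcal/mol above the reactant at B3LYP-D3/TZVP; O4-H3 at 1.20 Å and H3-C3 at 1.41 Å and C7-C9 at 2.26 Å at the transition state.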